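How high is the barrier for this step? Before any energy, we put the drawing on the board and read it atom by atom: `[Au+:4]<-1(<-[C:2]2N(C=CN2c2c(C(C)C)cccc2C(C)C)c2c(C(C)C)cccc2C(C)C)<-[C:5](c2c(ccc(S(=O)(c3cc(N)ncn3)=O)c2)[NH2:3])#[C:1]1C>>[Au:4](<-[C:2]1N(c2c(cccc2C(C)C)C(C)C)C=CN1c1c(C(C)C)cccc1C(C)C)[C:5]1c2cc(S(c3ncnc(c3)N)(=O)=O)ccc2[NH2+:3][C:1]=1C`. Both geometries and energies were produced by OrbMol v2, a neural network potential. We begin at the metal, where Au4 holds the alkyne C5-C1 side-on and also bonds C2. In the starting complex Au4 holds a bis(diisopropylphenyl) imidazolylidene carbene. C2 is the ring carbon between the ring nitrogens. Along the alkyne, C1 carries a methyl group and C5 carries a benzene ring. The ring carbon next to the one on C5 bears the amino group of N3. Across the benzene ring from N3 we find a sulfonyl group, which links on to a pyrimidine ring with its own amino group. The whole is a singly charged cation, computed without a counterion. What happens here is the closure of a five-membered ring by a neighbouring heteroatom on a gold-bound alkyne. By the drawing, C1-N3 forms, and Au4-C1 breaks.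

In the end form of the drawing, the new ring holds C5, C1, N3 and an edge shared with the benzene ring. N3 keeps its hydrogens and carries the plus sign, the methyl group stays on C1, and Au4 sits on C5 with C2 still bonded.

The drawing leaves questions for us. How far has N3 come in at the saddle point, and how much of its hold on C1 has Au4 given up by then? We take these together. At the saddle point C1-N3 is 2.26 Å, at the end 1.52 Å. Au4-C1 moves from 2.24 Å at the start to 2.72 Å at the saddle point and to 3.05 Å at the end. Does Au4 settle onto C5 early or late, and how far does it swing round that carbon? At the start Au4-C5 is 2.23 Å, at the saddle point 2.08 Å, at the end 2.04 Å. At the start the angle Au4-C5-C1 is 74°, at the saddle point 106°, at the end 128°. What becomes of the alkyne itself? C5-C1 goes from 1.23 Å through 1.26 Å at the transition state to 1.33 Å. Does the carbene side of the metal take any part? Au4-C2 measures 2.03 Å at the saddle, against 2.04 Å at the start and 2.04 Å at the end. The angle C2-Au4-C5 passes from 175° at the saddle point to 176° at the end.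

OrbMol v2 imitates ωB97M-V/def2-TZVPD, and a small network taught at this level on similar steps corrected its electronic energies. Now we turn to the energies and go back to our opening question. Barriers count from the starting form, as gas-phase electronic energy. On the board we write a barrier that comes to 15.4 kcal/mol. The path began from one initial conformer. The second minimum sits 2.8 kcal/mol below the first. Beside it we note 18.2 kcal/mol for the reverse step. Zero-point energy is left out of the electronic energies.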